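`CO[c:1]1o[cH:5][cH:8][cH:7]1.O=[N+]([O-])[CH:9]=[CH2:6]`

Let us start with what stays the same in both reactions. The alkene `[CH2:6]=[CH:9][N+](=O)[O-]` is on the board each time, with a nitro group on C9 and a methylene end at C6. A furan ring meets it each time, through C1 and C5, the two ring carbons bonded to the ring oxygen. Two new bonds form, C1-C9 and C5-C6, and the reacting atoms form a ring of six atoms at an endo transition state.

Now the one thing we alter: the group on C1. It is a methoxy group in `CO[c:1]1[cH:7][cH:8][cH:5]o1` and an ethyl group in `CC[c:1]1[cH:7][cH:8][cH:5]o1`. C5 carries a hydrogen in both. The varied group therefore stands directly on a reacting atom, one that gains a bond. What does this swap do to the barrier? And what does it do at the transition state?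

Our convention for energies goes on the board now: barriers are counted from the separated molecules; unless something else is named they are given in electronic energy, in the gas phase, at ωB97M-V/def2-TZVP//B3LYP-D3(BJ)/def2-SVP. In the calculation, going from the ethyl member to the methoxy member lowers the barrier in electronic energy above the separated molecules at ωB97M-V/def2-TZVP//B3LYP-D3(BJ)/def2-SVP in the gas phase by 3.5 kcal/mol, from 12.6 kcal/mol to 9.1 kcal/mol.

Next we look at each transition state, and for that we fix our vocabulary: by bond order is meant the Wiberg bond order in the IAO basis, by charge the IAO charge, at B3LYP-D3(BJ)/def2-SVP. The group stands on C1. The bond to ask about next is C1-C9. How far has it come in each member? Setting the two side by side, the share of its change in bond order that C1-C9 has made at the transition state of the methoxy member, 12%, is smaller than that at the transition state of the ethyl member, 26%.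

Then the other new bond, C5-C6, which starts from the carbon on the opposite side of the ring oxygen. The two members are about the same in the share of its change in bond order that C5-C6 has made, the charge on C5 and the charge on C6, all at the transition state. Within each member, which of the two new bonds has come further? At the transition state of the methoxy member, C5-C6 is further along than C1-C9, and C5-C6 is further along than C1-C9 at the transition state of the ethyl member.

Let us go back to C1-C9 and take its two ends in turn. On the carbon with the varied group, the charge on C1 at the transition state of the methoxy member, 0.43 e, is more positive than that at the transition state of the ethyl member, 0.24 e. On the carbon with the nitro group, the charge on C9 at the transition state of the ethyl member, -0.16 e, is more positive than that at the transition state of the methoxy member, -0.20 e.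

Where does each step end, once the new ring is closed? For the two products, the reaction energy in electronic energy between the separate, relaxed molecules of the two sides at ωB97M-V/def2-TZVP//B3LYP-D3(BJ)/def2-SVP in the gas phase for the methoxy member, -19.4 kcal/mol, is lower than that for the ethyl member, -18.1 kcal/mol.

One more line goes on the board, from the level used for the geometries: the barrier in electronic energy above the separated molecules at B3LYP-D3(BJ)/def2-SVP in the gas phase for the ethyl member, 7.9 kcal/mol, is higher than that for the methoxy member, 3.0 kcal/mol.

Does the barrier go along with how far C1-C9 has come at the transition state?

In this pair the lower barrier in electronic energy above the separated molecules at ωB97M-V/def2-TZVP//B3LYP-D3(BJ)/def2-SVP in the gas phase goes with the smaller share of its change in bond order that C1-C9 has made at the transition state.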